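`C[C:10]1=[CH:7][CH2:11][CH:5]=[C:6](c2ccc([N+](=O)[O-])cc2)[CH2:8]1`

How far along its path does the saddle point of the step below lie, and where does that place the step among others of its class?

A methyl group sits on C10, and a phenyl ring with a nitro group opposite its point of attachment sits on C6. Both of these carbons are bonded to C8, a methylene carbon that bears H8, a second hydrogen and no other group. C11 is the other methylene carbon and bears H11 and a second hydrogen. Its neighbours, C7 and C5, each carry one hydrogen and no other group. The nitro group stands on the phenyl ring, at a distance from the atoms that react. The central ring of the reactant is six-membered as drawn.

The reaction as drawn is `C[C:10]1=[CH:7][CH2:11][CH:5]=[C:6](c2ccc([N+](=O)[O-])cc2)[CH2:8]1>>C[c:10]1[cH:7][cH:11][cH:5][c:6](-c2ccc([N+](=O)[O-])cc2)[cH:8]1.[H][H]`.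

The step drawn here, read from left to right, is a loss of dihydrogen from a cyclohexa-1,4-diene to an arene.

The reactant has two double bonds in its ring, C7-C10 and C6-C5, and the methylene carbons C11 and C8 separate them. One bond forms, H11-H8, and it joins two hydrogens that start on different ring carbons. Two bonds break: H11-C11 and C8-H8. The products are two molecules, dihydrogen and the arene, which still carries the methyl group on C10 and the nitro-bearing phenyl ring on C6. C8 and C11 each keep their second hydrogen and become ring carbons of the arene. Four ring bonds are single as drawn in the reactant, and each of them gains double-bond character: C11-C7, C11-C5, C10-C8 and C8-C6. The drawn double bonds C7-C10 and C6-C5 become bonds of the arene ring in the same step. In the product, C8 stands between the two ring carbons that carry the substituents.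

At B3LYP-D3(BJ)/def2-SVP in the gas phase: electronic energies, counted from the minimum at the reactant end of the path; a bond's progress is the share made of its change in Wiberg bond order between the path's two ends. The step has a barrier of 46.4 kcal/mol and a reaction energy of -1.4 kcal/mol. The saddle point in numbers: H11-H8 1.03 Å (bond order 0.43), H11-C11 1.51 Å (bond order 0.45) and C8-H8 1.50 Å (bond order 0.46). The 45 steps of its class, computed alike, have a median of 47% for how far the three forming and breaking bonds have come at the saddle point, and eight of ten lie between 46% and 48%; here it is 48% on the mean: this step lies at the upper edge of that span, within a point of its end. Halved at the median of their reaction energies, -3.4 kcal/mol, these steps show a median of 46% at the saddle points of the more downhill half and of 48% in the other half: in this class the bonds have come less far at the saddle points of the more downhill steps; this step is of the less downhill half. Its class beside two others computed alike, in the order of their median reaction energies; each gives that median and the median of how far the bonds have come at the saddle points: a Diels-Alder reaction with an alkyne as the dienophile, 78 steps: -54.9 kcal/mol, 29%; a transfer of two hydrogens from an amine borane to a carbonyl group, 97 steps: -15.3 kcal/mol, 38%; this step's class, 45 steps: -3.4 kcal/mol, 47%. In this step's class the bonds have come within one point of the class's median in eight of ten or more of the steps: so much to allow for on a next step of the class; less far the more downhill that next step is.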